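A ring of six atoms at the saddle point carries all the bond changes of this step, `CC1([CH2:7][N:6](C)[CH2:8][CH3:3])OO1>>CC1(/[CH:7]=[N:6]/C)OO1.[CH2:3]=[CH2:8].[H][H]`. Running round that ring, one meets H7, C7, N6, C8, C3 and H3. The starting amine `[CH3:3][CH2:8][N:6](C)[CH2:7]C1(C)OO1` has three groups on N6: a methyl group, the ethyl group made up of C8 and C3, and the methylene carbon C7, which joins N6 to a three-membered ring of one carbon and two oxygens. That three-membered ring stands unchanged in the product `C/[N:6]=[CH:7]/C1(C)OO1`. Three bonds break: C3-H3, C8-N6 and C7-H7. One bond forms, H7-H3, and it leaves as `[H][H]`. C8-C3 rises to a double bond, giving `C=C`, and C7-N6 rises to a double bond in the imine unit.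

The saddle point and the minima on both sides were optimised at B3LYP-D3(BJ)/def2-SVP, in the gas phase. Every other level here is a single point on those geometries. How high does this saddle point stand? How far does that number differ from level to level? And what energy separates the two ends of the path?

Throughout, barriers are counted from the minimum at the reactant end of the path; unless something else is named they are given in electronic energy, in the gas phase, at B3LYP-D3(BJ)/def2-SVP. Two other levels come into the comparison, and the one with the same basis set comes up for discussion now: in electronic energy in the gas phase, the change from B3LYP-D3(BJ)/def2-SVP to B3LYP/def2-SVP//B3LYP-D3(BJ)/def2-SVP raises the barrier, counted from the minimum at the reactant end of the path, by 1.7 kcal/mol. The remaining level differs in both functional and basis set. For this one, in electronic energy in the gas phase, the change from B3LYP-D3(BJ)/def2-SVP to ωB97M-V/def2-TZVP//B3LYP-D3(BJ)/def2-SVP raises the barrier, counted from the minimum at the reactant end of the path, by 7.2 kcal/mol.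

Now the barriers themselves. For this saddle point, on the geometries optimised at B3LYP-D3(BJ)/def2-SVP, the saddle point's and those of the minima on both sides, the barrier in electronic energy above the minimum at the reactant end of the path in the gas phase comes to 84.1 kcal/mol at B3LYP-D3(BJ)/def2-SVP, 85.8 kcal/mol at B3LYP/def2-SVP and 91.4 kcal/mol at ωB97M-V/def2-TZVP.

The two ends of the path have their own set of numbers, one molecule on one side and three on the other. The optimised minima give a reaction energy in electronic energy between the minima at the two ends of the path at B3LYP-D3(BJ)/def2-SVP in the gas phase that comes to 49.6 kcal/mol. The single point with the same basis set brings a reaction energy in electronic energy between the minima at the two ends of the path at B3LYP/def2-SVP//B3LYP-D3(BJ)/def2-SVP in the gas phase that comes to 46.5 kcal/mol. The remaining single point has a reaction energy in electronic energy between the minima at the two ends of the path at ωB97M-V/def2-TZVP//B3LYP-D3(BJ)/def2-SVP in the gas phase that comes to 49.0 kcal/mol.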